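Student: How high is the barrier for losing dihydrogen from the methyl group of this molecule, and how does the number depend on the level named with it?

Tutor: Start with the drawing, `[H]/N=C(\C)[N:4](O)[CH3:1]`. The carbon C1 is a methyl carbon bonded to the nitrogen N4. That nitrogen also bears a hydroxyl group and is joined to an amidine-type carbon, which carries a methyl group of its own and a double bond to an imine nitrogen with one hydrogen. Two of the hydrogens on C1 are named H1a and H1b.

Now read the whole step, `[H]/N=C(\C)[N:4](O)[CH3:1]>>[H]/N=C(C)/[N+:4](O)=[C-:1]/[H].[H][H]`. C1-H1a breaks and C1-H1b breaks, both at one carbon, while H1a-H1b forms and leaves as `[H][H]`. What remains is `[H]/[C-:1]=[N+:4](O)/C(C)=N/[H]`, where C1 keeps a single hydrogen and is drawn with a negative formal charge, N4 with a positive one. C1-N4 rises to a double bond in the drawing. At the saddle point C1, H1a and H1b form a three-membered ring of reacting atoms, and N4 stands outside it.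

The structures of the saddle point and of the minima on both sides were optimised at B3LYP-D3(BJ)/def2-SVP; the other levels are single points on those structures. Two questions are open. How high is the climb from the reactant minimum? What does each of the other levels make of it?

A convention comes before any energy: what follows is electronic energy at B3LYP-D3(BJ)/def2-SVP in the gas phase wherever nothing else is named, with each barrier counted from the minimum at the reactant end of the path. For the climb at the level of the geometries, the computed result is a 78.8 kcal/mol barrier in electronic energy above the minimum at the reactant end of the path at B3LYP-D3(BJ)/def2-SVP in the gas phase. With the dispersion term left out, the same saddle point has a 79.3 kcal/mol barrier in electronic energy above the minimum at the reactant end of the path at B3LYP/def2-SVP//B3LYP-D3(BJ)/def2-SVP in the gas phase. The next level in line gives an 84.7 kcal/mol barrier in electronic energy above the minimum at the reactant end of the path at M06-2X/def2-TZVP//B3LYP-D3(BJ)/def2-SVP in the gas phase. The remaining one yields an 82.8 kcal/mol barrier in electronic energy above the minimum at the reactant end of the path at ωB97M-V/def2-TZVP//B3LYP-D3(BJ)/def2-SVP in the gas phase.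

The reaction energy has its own entry: at the level of the geometries the calculation finds a reaction energy in electronic energy between the minima at the two ends of the path at B3LYP-D3(BJ)/def2-SVP in the gas phase that comes to 64.7 kcal/mol.

Then the shifts, in the same order. On the dispersion term, at B3LYP-D3(BJ)/def2-SVP, in electronic energy, the D3(BJ) dispersion term moves the barrier, counted from the minimum at the reactant end of the path, by 0.5 kcal/mol, which counts as about the same. Next, in electronic energy in the gas phase, the change from B3LYP-D3(BJ)/def2-SVP to M06-2X/def2-TZVP//B3LYP-D3(BJ)/def2-SVP raises the barrier, counted from the minimum at the reactant end of the path, by 5.9 kcal/mol. Finally, in electronic energy in the gas phase, the change from B3LYP-D3(BJ)/def2-SVP to ωB97M-V/def2-TZVP//B3LYP-D3(BJ)/def2-SVP raises the barrier, counted from the minimum at the reactant end of the path, by 4.0 kcal/mol.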